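What the forecaster could see in this case was the drawn structures and the bonds that change; it could see no number of the calculation. The reaction in question is `COc1ccc2n[c:3]([Cl:4])c(NCc3ccccc3)nc2c1.Fc1cc[c:8]([O-:1])cc1>>COc1ccc2n[c:3]([O:1][c:8]3ccc(F)cc3)c(NCc3ccccc3)nc2c1.[Cl-:4]`. In kind, the step is an attack of an anion at an aromatic carbon that bears a halogen. In the substrate C3 bears Cl4, and in the 4-fluorophenoxide the negative charge stands on O1, which is bonded to C8. On the right of the drawing C3 is bonded to O1 and chloride stands alone. C3-O1 forms and C3-Cl4 breaks.

The forecaster reasoned that the ring nitrogen beside C3 would take up negative charge as the oxygen added, and that the fused benzo ring would spread it further. It reasoned that the substrate would be only moderately electrophilic, since the benzylamino group and the methoxy group would both work against that charge. The forecaster judged that the aryloxide should be a moderate nucleophile, and that the para fluorine should change it little. It expected the anion to sit on the amino hydrogen and on ring hydrogens before reaction, and it reasoned that this contact would be partly given up at the top of the barrier. The forecaster concluded that this cost should count toward the barrier. The forecaster reasoned that chloride would leave readily, and that any addition intermediate should be very shallow or absent. At a single transition state it expected the incoming oxygen to be well engaged and the chlorine to have begun to leave. It expected C3-O1 to be much longer there than in the product. C3-Cl4 should be clearly stretched, but its loosening should be incomplete.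

The source of both energies and geometries is OrbMol v2, which is a neural network potential. Throughout, the scale is gas-phase electronic energy, from the two partners' complex, where nothing else is named. For this step the computation gives a 15.5 kcal/mol barrier; the blind guess of 19.0 kcal/mol for the barrier ended up 3.5 kcal/mol too high. Across the whole step the record of energies carries a -30.7 kcal/mol reaction energy, between the two end minima, where the products remain together as one complex. One initial conformer stands behind the barrier.

Bonds and charges now need a definition: GFN2-xTB gave the Wiberg bond orders and the charges. As for the two partners, the substrate has taken up charge at the saddle point, and the 4-fluorophenoxide has given up charge at the transition state.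

On the oxygen side, the product has C3-O1 at 1.37 Å at the product end of the path. For the forming bond, the calculation shows C3-O1 at 1.65 Å at the transition state; the guess of 1.87 Å for C3-O1 was 0.22 Å too long. Beside this length stands a C3-O1 bond order of 0.61, and the bond from the oxygen to its own ring shows a C8-O1 bond order of 1.13.

On the chlorine side, the substrate has C3-Cl4 of length 1.74 Å at the path's reactant end. The breaking bond carries a C3-Cl4 bond order of 0.80 in the transition structure. Its length in the optimised structure is C3-Cl4 at 1.86 Å in the transition structure; the forecast of 2.05 Å for C3-Cl4 ended up 0.19 Å too long. The potential approximates ωB97M-V with def2-TZVPD. A fit to DFT on similar steps lowered the energy of the saddle point by three tenths of a kcal/mol.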